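The forecaster's first thought on seeing `C[C@@H:2]1[CH:4]=[C:5](c2ccc([N+](=O)[O-])cc2)[CH2:7][O:1][C:9]1=O>>C/[CH:2]=[CH:4]/[C:5](c1ccc([N+](=O)[O-])cc1)=[CH2:7].O=[C:9]=[O:1]` was that both ring bonds would break at once while the pi system shifted.

The step drawn here, read from left to right, is a retro-hetero-Diels-Alder loss of carbon dioxide from a 3,6-dihydro-2-pyranone to a diene.

What can you read off the drawing for yourself? The ring has six atoms: C2, C4, C5, C7, O1 and C9. A methyl group stands on C2, a nitrophenyl group stands on C5, and C9 carries the carbonyl oxygen. Two bonds break, C2-C9 on one side of the ring and C7-O1 on the other, and the double bond C4-C5 lies between them. From ring to products, C4-C5 drops to a single bond. C2-C4 rises to a double bond, C5-C7 rises to a double bond, and O1-C9 rises to a double bond. That leaves you with carbon dioxide and a conjugated diene that bears the aryl group on C5.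

So what would somebody armed with this drawing alone say about the climb? The forecaster expected a barrier of the kind that thermal loss of carbon dioxide from such lactones should have. It reasoned that conjugation with the aryl group should soften that barrier somewhat. The forecaster thought that the gain from carbon dioxide and the conjugated diene would be felt only once both bonds had stretched.

And the bonds themselves? The forecaster pictured both of them stretched beyond bonding distance at the saddle point, yet short of complete rupture. It expected the carbon-carbon bond C2-C9 to reach a greater stretch than the carbon-oxygen bond C7-O1. From that picture you would expect a saddle point lying centrally along the path.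

Keep those ideas in your head, and now let us open the calculation, one question at a time. How far does each breaking bond stretch? Take the carbon-carbon bond to begin with. The calculation starts you with C2-C9 measuring 1.53 Å at the reactant end of the path. Next comes C2-C9 measuring 1.85 Å at the transition state, and the forecast of 2.20 Å for C2-C9 came out 0.35 Å too long.

Now for the carbon-oxygen bond. The optimised structures give C7-O1 measuring 1.43 Å at the reactant end of the path, and then C7-O1 measuring 2.09 Å at the transition state. The forecast of 2.05 Å for C7-O1 came out 0.04 Å too short, which counts as a hit.

Lengths are one measure of a bond, and bond orders are another; here charges are IAO charges and bond orders are Wiberg bond orders in the IAO basis, at B3LYP-D3(BJ)/def2-SVP. The two bonds on their way out stand at C2-C9 with a bond order of 0.54 at the transition state and C7-O1 with a bond order of 0.33. On the diene side you read C2-C4 with a bond order of 1.32 and C5-C7 with a bond order of 1.42, with C4-C5 with a bond order of 1.37 between them. The carboxyl end of the ring shows O1-C9 with a bond order of 1.52.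

How far have the two breaking bonds come, then? C2-C9 has covered 43% of the way to its product bond order, and C7-O1 has covered 65% of the way to its product bond order. The two breaking bonds have made 54% of their change in bond order on average, and the calculation adds a synchronicity of 0.79 at the transition state. At the transition state, C2-C9 is less advanced than C7-O1.

The blind forecast that the transition state would be central holds: the transition state is central. Along the path the bonds change in one stage.

That brings you to the energy, and you need the convention in front of you: barriers are counted from the minimum at the reactant end of the path; unless something else is named they are given in electronic energy, in the gas phase, at ωB97M-V/def2-TZVP//B3LYP-D3(BJ)/def2-SVP. What does the whole step come to? The calculation arrives at a reaction energy of -1.9 kcal/mol in electronic energy between the minima at the two ends of the path at ωB97M-V/def2-TZVP//B3LYP-D3(BJ)/def2-SVP in the gas phase.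

And how high is the climb? It comes out as a barrier in electronic energy above the minimum at the reactant end of the path at ωB97M-V/def2-TZVP//B3LYP-D3(BJ)/def2-SVP in the gas phase that comes to 45.1 kcal/mol.

The blind forecast of 36.0 kcal/mol for the barrier in electronic energy above the minimum at the reactant end of the path at ωB97M-V/def2-TZVP//B3LYP-D3(BJ)/def2-SVP in the gas phase came out 9.1 kcal/mol too low.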